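`CC(=O)[CH:1]=[N+:6]=[N-:2].C/[CH:7]=[CH:9]/CO`

Five atoms make up the ring in which the bonds change: C1, N6 and N2 of the diazo compound `CC(=O)[CH:1]=[N+:6]=[N-:2]`, and C7 and C9 of the alkene `C/[CH:7]=[CH:9]/CO`. In the diazo partner C1 carries the acetyl group and a hydrogen, N6 is the central nitrogen with the formal positive charge, and N2 is the terminal nitrogen with the formal negative charge. In the alkene C7 bears the methyl group and C9 the hydroxymethyl group, on opposite sides of the double bond. The product `CC(=O)[C@H:1]1[N:6]=[N:2][C@@H:9](CO)[C@@H:7]1C` is a five-membered ring that contains a nitrogen-nitrogen double bond and three stereocentres, at C1, C7 and C9.

Reading the two sides of `CC(=O)[CH:1]=[N+:6]=[N-:2].C/[CH:7]=[CH:9]/CO>>CC(=O)[C@H:1]1[N:6]=[N:2][C@@H:9](CO)[C@@H:7]1C` against each other gives the list of changes. C1-C7 forms and N2-C9 forms, so the ring closes at both ends of the three-atom unit. C1-N6 drops to a single bond, and C7-C9 drops to a single bond. The atoms N6 and N2 are drawn with a double bond on both sides of the arrow, and the drawn structures say nothing further about them. In the transition state the carbonyl of the acetyl group is s-trans to the reacting C1-N6 double bond.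

Three questions are open. Where on the path does the transition state lie? How far have the two new bonds come there, each compared with the other? How high is the barrier?

Two conventions are needed for the answers. Throughout, charges are IAO charges and bond orders are Wiberg bond orders in the IAO basis. For the energies, unless something else is named, an energy here is an electronic energy at B3LYP-D3(BJ)/def2-SVP in the gas phase, and a barrier is counted from the complex of the two partners.

The path is followed from the reactant end, and the things to look at are the two contacts across the gap between the partners, carbon to carbon at one end and nitrogen to carbon at the other. As to its overall form, the path has a single stage. On the location of the saddle point, the transition state comes at 39% of the stretch of the path in which the bonds change, and judged by how far the bond changes have come, the transition state is early. The two contacts are read there side by side: at 39% of the stretch of the path in which the bonds change the electronic energy at B3LYP-D3(BJ)/def2-SVP in the gas phase is 23.8 kcal/mol above the complex of the two partners, with C1-C7 at 2.22 Å (bond order 0.35), N2-C9 at 2.25 Å (0.32). On the second question, C1-C7 and N2-C9 are about equally far along at the transition state.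

Beyond the saddle point the same two distances remain the quantities to watch, now on the product side of the summit, along with the energy relative to the starting complex. In the calculation, at 73% of the stretch of the path in which the bonds change the electronic energy at B3LYP-D3(BJ)/def2-SVP in the gas phase is 7.1 kcal/mol above the complex of the two partners, with C1-C7 at 1.81 Å (bond order 0.80), N2-C9 at 1.93 Å (0.71).

The third question is the height of the summit. The geometry's own method yields a barrier of 23.8 kcal/mol in electronic energy above the complex of the two partners at B3LYP-D3(BJ)/def2-SVP in the gas phase. A single-point energy on the same structures gives a barrier of 26.1 kcal/mol in electronic energy above the complex of the two partners at ωB97M-V/def2-TZVP//B3LYP-D3(BJ)/def2-SVP in the gas phase.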